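Start with the groups on and next to the reacting atoms, as you can read them off the reaction as drawn: `COC(=O)[c:7]1c(=O)o[cH:9][cH:5][cH:1]1.C=CC[CH:2]=[CH2:3]>>C=CC[C@@H:2]1[C@@:7]2(C(=O)OC)C(=O)O[C@H:9]([CH:5]=[CH:1]2)[CH2:3]1`. As drawn, from left to right, this step is a Diels-Alder reaction of a 2-pyrone with an alkene.

What do you have on the pyrone side? `COC(=O)[c:7]1c(=O)o[cH:9][cH:5][cH:1]1` is a six-membered ring of five carbons and one oxygen, and one of those ring carbons is a lactone carbonyl carbon. C7 carries the methyl ester group and stands next to that carbonyl carbon. C9, the other reacting end, carries a hydrogen and is bonded to the ring oxygen. Between these two ends lie C1 and C5, each with one hydrogen. The ring is drawn with its double bonds at C7-C1 and C5-C9, and C1-C5 links them.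

And the alkene? `C=CC[CH:2]=[CH2:3]` has two terminal double bonds separated by one methylene carbon, and the labels mark one of them as reacting. C2 carries a hydrogen and the allyl group, and C3 is a methylene end.

Which bonds change? C7-C2 forms, joining the carbon with the ester group to the carbon with the allyl group. C9-C3 forms, joining the carbon beside the ring oxygen to the methylene end. C2-C3 drops to a single bond, as do C7-C1 and C5-C9, and C1-C5 rises to a double bond. Nothing breaks.

What is new in `C=CC[C@H:2]1[CH2:3][C@H:9]2[CH:5]=[CH:1][C@:7]1(C(=O)OC)C(=O)O2`? A six-membered carbocycle runs through C7, C2, C3, C9, C5 and C1, and the lactone unit now bridges C7 and C9. C7 has become a quaternary carbon that bears the ester group, and C9 bears the ring oxygen and one hydrogen.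

Both barriers are electronic energies in the gas phase, counted from the separated molecules, on geometries from B3LYP-D3(BJ)/def2-SVP. From M06-2X/def2-TZVP to ωB97M-V/def2-TZVP this step's barrier goes from 17.1 kcal/mol to 17.4 kcal/mol: by +0.3 kcal/mol. The class's own record, 36 steps computed alike: a median move of 0.0 kcal/mol, eight of ten from -0.4 kcal/mol to +0.5 kcal/mol: this step lies inside that span. A small median move, 0.0 kcal/mol: what counts on a next step of this class computed alike is the allowance, 0.5 kcal/mol around the barrier at M06-2X/def2-TZVP with the median added: it held in eight of ten or more of these steps. For this step too the sum came within the allowance: 17.1 kcal/mol, 0.3 kcal/mol from its barrier at ωB97M-V/def2-TZVP; taken as it is, the barrier at M06-2X/def2-TZVP misses that at ωB97M-V/def2-TZVP by 0.3 kcal/mol; this step is itself among the 36 steps counted.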